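In `[CH:9]#[N+:6][NH-:2].CC(=O)OC[C:1]1=[CH:5]CCC1>>CC(=O)OC[C@@:1]12CCC[C@@H:5]1[CH:9]=[N:6][NH:2]2`, the three-atom chain C9, N6, N2 carries one hydrogen on each end, with a formal positive charge on N6 and a formal negative charge on N2. C1 bears the acetoxymethyl arm and a ring methylene, C5 bears one hydrogen and a ring methylene, and the two share the double bond of a five-membered ring. The ester group stands one carbon away from C1. The new bonds are C9-C5 and N2-C1, and C5-C1 drops to a single bond. The step drawn here, read from left to right, is a 1,3-dipolar cycloaddition of a nitrile imine to an alkene.

The forecaster judged this dipole to be highly reactive. With an unactivated alkene the barrier should be low but not negligible. The forecaster expected the trisubstituted alkene and the incipient quaternary centre to push the barrier upward. The reaction should run strongly downhill. The forecaster reasoned that a carbon-carbon pi bond and the high-energy dipole would give way to two new sigma bonds and a carbon-nitrogen double bond in a five-membered ring. The loss of alkene substitution and the new quaternary centre should offset part of that gain.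

Unless something else is named, barriers are counted from the separated molecules and given in electronic energy, in the gas phase, at ωB97M-V/def2-TZVP//B3LYP-D3(BJ)/def2-SVP. The calculation finds a barrier of 5.7 kcal/mol above the separated molecules, in electronic energy at ωB97M-V/def2-TZVP//B3LYP-D3(BJ)/def2-SVP in the gas phase. The blind forecast of 13.0 kcal/mol for the barrier in electronic energy above the separated molecules at ωB97M-V/def2-TZVP//B3LYP-D3(BJ)/def2-SVP in the gas phase was 7.3 kcal/mol too high. With zero-point energy included, the same saddle point has a barrier of 7.4 kcal/mol above the separated molecules, in electronic energy with zero-point energy at ωB97M-V/def2-TZVP//B3LYP-D3(BJ)/def2-SVP in the gas phase. Enthalpy gives a barrier of 6.5 kcal/mol above the separated molecules, in enthalpy at ωB97M-V/def2-TZVP//B3LYP-D3(BJ)/def2-SVP in the gas phase. Free energy brings a barrier of 20.1 kcal/mol above the separated molecules, in free energy (harmonic, 1 atm) at ωB97M-V/def2-TZVP//B3LYP-D3(BJ)/def2-SVP in the gas phase. The treatment of low modes after Grimme gives each vibration an entropy between that of a harmonic oscillator and that of a free rotor, closer to the rotor the softer the vibration, while zero-point energy and enthalpy stay harmonic. That treatment yields a barrier of 20.2 kcal/mol above the separated molecules, in free energy (low modes after Grimme, 1 atm) at ωB97M-V/def2-TZVP//B3LYP-D3(BJ)/def2-SVP in the gas phase. A change of standard state leads to a barrier of 18.2 kcal/mol above the separated molecules, in free energy (harmonic, 1 M) at ωB97M-V/def2-TZVP//B3LYP-D3(BJ)/def2-SVP in the gas phase and, with the low modes treated as just described, to a barrier of 18.3 kcal/mol above the separated molecules, in free energy (low modes after Grimme, 1 M) at ωB97M-V/def2-TZVP//B3LYP-D3(BJ)/def2-SVP in the gas phase.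

The count can also start from the complex of the two partners. On that zero the calculation has a barrier of 14.2 kcal/mol above the complex of the two partners, in electronic energy at ωB97M-V/def2-TZVP//B3LYP-D3(BJ)/def2-SVP in the gas phase. In free energy the same zero gives a barrier of 17.0 kcal/mol above the complex of the two partners, in free energy (harmonic, 1 atm) at ωB97M-V/def2-TZVP//B3LYP-D3(BJ)/def2-SVP in the gas phase. Counted from the complex of the two partners the barrier in electronic energy at B3LYP-D3(BJ)/def2-SVP in the gas phase is 11.5 kcal/mol higher than counted from the separated molecules. The depth of the complex is no sharp number here: in a double-zeta basis close partners borrow each other's basis functions, and that lowers both the complex and the transition state by a few kcal/mol against the separated molecules.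

The step shows a reaction energy of -63.8 kcal/mol between the minima at the two ends of the path, in electronic energy at ωB97M-V/def2-TZVP//B3LYP-D3(BJ)/def2-SVP in the gas phase. The calculation also yields a reaction energy of -56.4 kcal/mol between the minima at the two ends of the path, in electronic energy at B3LYP-D3(BJ)/def2-SVP in the gas phase. Counting between the two sides gives a reaction energy of -72.2 kcal/mol between the separate, relaxed molecules of the two sides, in electronic energy at ωB97M-V/def2-TZVP//B3LYP-D3(BJ)/def2-SVP in the gas phase. The blind forecast of -52.0 kcal/mol for the reaction energy in electronic energy between the separate, relaxed molecules of the two sides at ωB97M-V/def2-TZVP//B3LYP-D3(BJ)/def2-SVP in the gas phase was 20.2 kcal/mol too high.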